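Start with what sits on the reacting atoms in `COC(=O)[CH:2]=[N+:8]=[N-:4].CC(C)N(C)[C:5]#[N:9]>>COC(=O)[C@H:2]1[N:8]=[N:4][N:9]=[C:5]1N(C)C(C)C`. C2 carries one hydrogen and the methyl ester group, and it is bonded to N8, which is bonded in turn to N4 at the end of the chain. C5 is the carbon of the cyano group. Its other substituent is an amine nitrogen bearing a methyl and an isopropyl group. Which bonds have to change? Two bonds form, C2-C5 and N4-N9, and the atoms C2, N8, N4, N9 and C5 close a ring of five. C2-N8 drops to a single bond. C5-N9 is drawn triple on the left and double on the right. The formal charges on N8 and N4 are gone in the product.

The step drawn here, read from left to right, is a 1,3-dipolar cycloaddition of a diazo compound to a cyano group.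

Now, how high is the saddle point? And does one number answer that, or do you get another each time you change the level or the medium? Before you can quote anything, you have to fix the terms: the setting, unless another is named: electronic energy, ωB97M-V/def2-TZVP//B3LYP-D3(BJ)/def2-SVP, the gas phase, with a barrier measured from the separated molecules.

So what do you quote? This step has a barrier of 25.4 kcal/mol at ωB97M-V/def2-TZVP//B3LYP-D3(BJ)/def2-SVP in the gas phase, in electronic energy, above the separated molecules.

Now keep the geometries and change the level. What do you get? The barrier in electronic energy above the separated molecules in the gas phase, always with the saddle point and the minima on both sides as optimised at B3LYP-D3(BJ)/def2-SVP, comes to 20.9 kcal/mol at B3LYP-D3(BJ)/def2-SVP, 27.4 kcal/mol at B3LYP/6-31G(d), 25.4 kcal/mol at B3LYP-D3(BJ)/def2-TZVP, 26.5 kcal/mol at M06-2X/6-311+G(d,p) and 25.4 kcal/mol at ωB97M-V/def2-TZVP.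

How does each of these stand against the level that optimised the geometries? Take them one at a time. To begin with, going from B3LYP-D3(BJ)/def2-SVP to B3LYP/6-31G(d)//B3LYP-D3(BJ)/def2-SVP, in electronic energy in the gas phase, raises the barrier, counted from the separated molecules, by 6.5 kcal/mol. Next, going from B3LYP-D3(BJ)/def2-SVP to B3LYP-D3(BJ)/def2-TZVP//B3LYP-D3(BJ)/def2-SVP, in electronic energy in the gas phase, raises the barrier, counted from the separated molecules, by 4.5 kcal/mol. Then going from B3LYP-D3(BJ)/def2-SVP to M06-2X/6-311+G(d,p)//B3LYP-D3(BJ)/def2-SVP, in electronic energy in the gas phase, raises the barrier, counted from the separated molecules, by 5.6 kcal/mol.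

And the medium? Here you have two solvents, each treated with two models. For the one solvent, the barrier, counted from the separated molecules, rises by 3.3 kcal/mol on the way from the gas phase into a conductor-like polarizable continuum model of acetonitrile, at B3LYP-D3(BJ)/def2-SVP, in electronic energy, and the barrier, counted from the separated molecules, rises by 3.3 kcal/mol on the way from the gas phase into the SMD (solvation model based on density) continuum model of acetonitrile, at B3LYP-D3(BJ)/def2-SVP, in electronic energy. For the other, the barrier, counted from the separated molecules, rises by 1.9 kcal/mol on the way from the gas phase into a conductor-like polarizable continuum model of toluene, at B3LYP-D3(BJ)/def2-SVP, in electronic energy, and the barrier, counted from the separated molecules, rises by 2.8 kcal/mol on the way from the gas phase into the SMD (solvation model based on density) continuum model of toluene, at B3LYP-D3(BJ)/def2-SVP, in electronic energy.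

Where does the step lead, once the ring has closed? The step shows a -6.6 kcal/mol reaction energy at B3LYP-D3(BJ)/def2-SVP in the gas phase, in electronic energy, between the minima at the two ends of the path. It also shows a -10.0 kcal/mol reaction energy at ωB97M-V/def2-TZVP//B3LYP-D3(BJ)/def2-SVP in the gas phase, in electronic energy, between the minima at the two ends of the path.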